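I begin with the bonds that change, and I read them off this drawing: `[CuH:1]<-1(<-[C:2]2N(c3c(cc(C)cc3C)C)C=CN2c2c(cc(C)cc2C)C)<-[CH:4](=[CH2:3]1)Cn1ccc(c1)N1C[C@@H](OC1=O)COC>>[Cu:1](<-[C:2]1N(c2c(C)cc(cc2C)C)C=CN1c1c(C)cc(C)cc1C)[C@@H:4]([CH3:3])Cn1ccc(N2C[C@@H](OC2=O)COC)c1`
As the drawing has it, C3-H1 forms while Cu1-H1 and Cu1-C3 break.
I keep my eye on H1, the atom that changes partner.
The step is the shift of a hydride from copper to the end carbon of a bound alkene.
What sits on the metal? At the start Cu1 holds a dimesityl imidazolylidene carbene. Cu1 also holds H1 and the alkene C4-C3, side-on. C3 is the bare methylene end of that alkene. C4 carries the rest of the molecule: a methylene tied to the nitrogen of an aromatic ring, and that ring bears a cyclic carbamate with a methoxymethyl arm. I leave that far part aside for now. The drawing keeps its stereocentre unchanged.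
In the product form I read Cu1-C2 and Cu1-C4. C3 is now a methyl group, and C4 is a drawn stereocentre.
Which alkene carbon takes the hydride? The direction of addition was fixed by the drawing and not chosen by the calculation, and the direction that puts Cu1 on C3 is not covered here.
Does the hydride go to the alkene before any other group? Whether the hydride would take another group of the molecule first was not examined.
This is a single step of the cycle, from a complex taken as already formed.
Which spin state applies here? All three points were treated as singlets.
The energies and structures come from OrbMol v2, a neural network potential; OrbMol v2 aims to copy ωB97M-V/def2-TZVPD, and a small network taught at this level on like steps corrected geometries and energies alike.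
Now I take the shape, starting with the hydride on the metal.
Cu1-H1 is 1.56 Å in the reactant form and 1.61 Å at the saddle point.
Then I look at the new bond.
C3-H1 measures 1.60 Å in the transition structure.
I go back to the metal and its end carbon.
In the reactant form Cu1-C3 is 2.01 Å, at the transition state 2.03 Å.
I check the alkene itself.
In the reactant form C4-C3 is 1.39 Å, at the saddle point 1.44 Å.
I check the carbene as well.
At the transition state Cu1-C2 reads 1.91 Å.
No bond lengths are given for the end, as too few were checked.
I turn to the energies now.
Values are gas-phase electronic energy, measured from the first minimum.
The step takes a climb of 11.3 kcal/mol to the saddle point.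
A single starting conformer stands behind the barrier.
Counted from the start, the final form is 23.5 kcal/mol lower.
I also write down a barrier that comes to 34.8 kcal/mol for the way back.
Electronic energies contain no zero-point energy, while a hydrogen moves in this step.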